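Read the drawing the way you would plan the reaction: `CC[C:9](C(=O)OC)=[N+:7]=[N-:1].C[C:6]#[CH:5]>>CC[C@@:9]1(C(=O)OC)[N:7]=[N:1][CH:5]=[C:6]1C`. C9 of the diazo ester carries an ethyl group and the ester group, and N1 is the end nitrogen of the diazo unit. The alkyne partner has a plain hydrogen on C5 and a methyl group on C6. C9-C6 and N1-C5 form in the same step, so a ring of five atoms closes, and the ester group ends up on the ring carbon next to C6.

The second reaction is the same job with one group swapped: `CC[C:9](C(=O)OC)=[N+:7]=[N-:1].OC[C:6]#[CH:5]>>CC[C@@:9]1(C(=O)OC)[N:7]=[N:1][CH:5]=[C:6]1CO`. The methyl group on C6 becomes a hydroxymethyl group. That change sits right on an atom that gains a bond, and the hydroxyl oxygen is joined to the carbon on C6, not to C6 itself.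

From the structures one would expect the methyl group to push a little electron density into the alkyne. The forecaster reasoned that the oxygen would make the hydroxymethyl group a slightly weaker donor, and that this penalty would be small. The forecaster argued that the hydroxyl hydrogen could reach the ester carbonyl oxygen as the two molecules approach. Such a contact would count at the transition state and would be absent from the separated molecules. The forecaster judged that even a partial contact of this kind would outweigh the inductive penalty. It expected the hydroxymethyl member to have the lower barrier by a clear margin.

What follows is electronic energy at ωB97M-V/def2-TZVP on geometries from B3LYP-D3(BJ)/def2-SVP in the gas phase, with each barrier counted from the separated molecules, wherever nothing else is named. On the two barriers, the blind forecast that the hydroxymethyl member would have the lower barrier holds: the barrier in electronic energy above the separated molecules at ωB97M-V/def2-TZVP//B3LYP-D3(BJ)/def2-SVP in the gas phase for the hydroxymethyl member, 16.6 kcal/mol, is lower than that for the methyl member, 19.0 kcal/mol. The blind forecast of 2.0 kcal/mol for the gap by which the hydroxymethyl member would lie below the other, both barriers taken in electronic energy above the separated molecules at ωB97M-V/def2-TZVP//B3LYP-D3(BJ)/def2-SVP in the gas phase, came out 0.4 kcal/mol too small, which counts as a hit. Set side by side, the barrier in electronic energy above the separated molecules at ωB97M-V/def2-TZVP//B3LYP-D3(BJ)/def2-SVP in the gas phase of the hydroxymethyl member lies 2.4 kcal/mol below that of the methyl member.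

Now the two transition states. Bond orders are Wiberg bond orders in the IAO basis and charges are IAO charges, at B3LYP-D3(BJ)/def2-SVP. The new bond at the carbon that carries the changed group is C9-C6, and its partner is N1-C5. At the transition state of the methyl member, N1-C5 and C9-C6 are about equally far along, and at the transition state of the hydroxymethyl member, C9-C6 and N1-C5 are about equally far along. As for the place on the path, the transition state is early in both members. On the carbon that carries the changed group, the charge on C6 at the transition state of the methyl member, -0.04 e, is more positive than that at the transition state of the hydroxymethyl member, -0.08 e. Across the rest of the reacting atoms, the two members are about the same in the mean share of their change in bond order that the two forming bonds have made, the charge on C9, the charge on N1, the charge on C5 and the synchronicity, all at the transition state.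

At the end of the step, with the ring closed, the reaction energy in electronic energy between the separate, relaxed molecules of the two sides at ωB97M-V/def2-TZVP//B3LYP-D3(BJ)/def2-SVP in the gas phase for the hydroxymethyl member, -51.2 kcal/mol, is lower than that for the methyl member, -48.5 kcal/mol. One more pair of barriers remains, from the method that supplied the geometries: the barrier in electronic energy above the separated molecules at B3LYP-D3(BJ)/def2-SVP in the gas phase for the methyl member, 14.8 kcal/mol, is higher than that for the hydroxymethyl member, 12.4 kcal/mol.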